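The structures as drawn carry two substituents at the reacting atoms. In `CC(=O)[C:1]#[N+:4][O-:3]` an acetyl group sits on C1, which is joined to N4, and N4 bears the oxygen O3 with its formal negative charge. In `CS[CH:2]=[CH2:9]` a methylthio group sits on C2, while C9 is an unsubstituted methylene end.

Which bonds must change? C1-C2 forms and O3-C9 forms, and the product `CS[C@@H:2]1[C:1](C(C)=O)=[N:4][O:3][CH2:9]1` has a ring of five atoms with the methylthio carbon next to the acetyl-bearing carbon.

How high should the climb be? The forecaster reasoned that sulfur donation from the alkene and the acetyl group on the dipole would ease the addition. It thought that joining the sulfur-bearing carbon to the dipole carbon was the electronically less natural pairing, so the barrier should be pushed up again. For the reaction energy, the forecaster argued that two pi bonds would be traded for two sigma bonds, so a large release of energy was expected.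

A convention is needed before any energy: what follows is electronic energy at ωB97M-V/def2-TZVP on geometries from B3LYP-D3(BJ)/def2-SVP in the gas phase wherever nothing else is named, with each barrier counted from the separated molecules. On these terms the saddle point stands at a barrier in electronic energy above the separated molecules at ωB97M-V/def2-TZVP//B3LYP-D3(BJ)/def2-SVP in the gas phase that comes to 15.8 kcal/mol. The blind forecast of 14.0 kcal/mol for the barrier in electronic energy above the separated molecules at ωB97M-V/def2-TZVP//B3LYP-D3(BJ)/def2-SVP in the gas phase was 1.8 kcal/mol too low, which counts as a hit.

What lies at the end of the path? The ring closure comes with a -50.7 kcal/mol reaction energy in electronic energy between the separate, relaxed molecules of the two sides at ωB97M-V/def2-TZVP//B3LYP-D3(BJ)/def2-SVP in the gas phase. On this quantity, the blind forecast of -44.0 kcal/mol for the reaction energy in electronic energy between the separate, relaxed molecules of the two sides at ωB97M-V/def2-TZVP//B3LYP-D3(BJ)/def2-SVP in the gas phase was 6.7 kcal/mol too high.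

What does the kind of energy do to the same saddle point? Zero-point energy is the vibrational energy that a molecule keeps even in its lowest vibrational state. Adding it, going from electronic energy to electronic energy with zero-point energy at B3LYP-D3(BJ)/def2-SVP in the gas phase moves the barrier, counted from the separated molecules, by 0.9 kcal/mol, which counts as about the same. One kind further, going from electronic energy to enthalpy at B3LYP-D3(BJ)/def2-SVP in the gas phase moves the barrier, counted from the separated molecules, by 0.3 kcal/mol, which counts as about the same. With the free energy the answer changes: going from electronic energy to free energy (harmonic, 1 atm) at B3LYP-D3(BJ)/def2-SVP in the gas phase raises the barrier, counted from the separated molecules, by 13.8 kcal/mol. When the low modes are treated differently, going from electronic energy to free energy (low modes after Grimme, 1 atm) at B3LYP-D3(BJ)/def2-SVP in the gas phase raises the barrier, counted from the separated molecules, by 14.3 kcal/mol. Changing the standard state of the harmonic value leaves a barrier in free energy (harmonic, 1 M) above the separated molecules at ωB97M-V/def2-TZVP//B3LYP-D3(BJ)/def2-SVP in the gas phase that comes to 27.7 kcal/mol.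

From where is the count taken? The two partners can form a complex ahead of the saddle point, and this second zero yields a barrier in electronic energy above the complex of the two partners at ωB97M-V/def2-TZVP//B3LYP-D3(BJ)/def2-SVP in the gas phase that comes to 21.4 kcal/mol. For the free energy from that same complex the calculation finds a barrier in free energy (harmonic, 1 M) above the complex of the two partners at ωB97M-V/def2-TZVP//B3LYP-D3(BJ)/def2-SVP in the gas phase that comes to 24.3 kcal/mol.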